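In `CS(=O)(=O)[N:5]=[N+:3]=[N-:1].COC[C:8]#[CH:2]>>COC[c:8]1[n:5](S(C)(=O)=O)[n:3][n:1][cH:2]1`, two bonds have to be made, N5-C8 and N1-C2, and no bond is drawn as broken outright. On the left, a triple bond joins C8 and C2, and a chain of cumulated double bonds runs from N5 through N3 to N1, with formal charges on N3 and N1. On the right, N1 is still joined to N3, N3 to N5, and C8 to C2. The product holds a five-membered ring of three nitrogens and two carbons.

The step drawn here, read from left to right, is a 1,3-dipolar cycloaddition of an azide to an alkyne.

Partner A is `CS(=O)(=O)[N:5]=[N+:3]=[N-:1]`, which bears N1, N3 and N5, and partner B is `[CH:2]#[C:8]COC`, which bears C2 and C8. The ends of partner A carry different substituents: N5 bears the methanesulfonyl group, whereas N1 is a bare terminal nitrogen. The ends of partner B differ as well: C8 bears the methoxymethyl group, and C2 bears a hydrogen, which it keeps in the product. In the drawn ring, the two groups stand on the neighbouring atoms N5 and C8.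

Several questions arise from this drawing. How close have the reacting atoms come at the transition state? With different groups at the two ends, does one new bond come further than the other? What does it cost to bend each partner into shape?

The optimised structure has 2.20 Å for N5-C8 and 2.13 Å for N1-C2 at the transition state. For scale, the finished ring has an N5-C8 distance of 1.38 Å at the product end of the path and an N1-C2 distance of 1.37 Å.

The degree of bonding comes from a second measure: the bond orders are of Wiberg's kind, in the IAO basis and the charges are IAO charges, at B3LYP-D3(BJ)/def2-SVP. The same structure carries an N5-C8 bond order of 0.26 at the transition state and an N1-C2 bond order of 0.33. Expressed as progress, N5-C8 has made 21% of its change in bond order, and N1-C2 has made 25% of its change in bond order. At the transition state, N1-C2 and N5-C8 are about equally far along, with a synchronicity of 0.92 at the transition state. Of the bonds that persist from the reactants, the saddle structure has an N3-N1 bond order of 2.14 at the transition state and a C8-C2 bond order of 2.52.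

Where does this structure lie between the two ends? The two forming bonds have made 23% of their change in bond order on average, and the transition state is early. Along the route as a whole, the path has a single stage.

How high is the climb to this point? For the energies, what follows is electronic energy at B3LYP-D3(BJ)/def2-TZVP on geometries from B3LYP-D3(BJ)/def2-SVP in the gas phase, with each barrier counted from the separated molecules, wherever nothing else is named. On that footing, the calculation arrives at a barrier of 14.9 kcal/mol in electronic energy above the separated molecules at B3LYP-D3(BJ)/def2-TZVP//B3LYP-D3(BJ)/def2-SVP in the gas phase.

The cost of bending the partners is the next matter, and it is given for each partner separately. The electronic distortion energy of partner B at B3LYP-D3(BJ)/def2-SVP in the gas phase, 7.8 kcal/mol, is smaller than that of partner A, 22.3 kcal/mol. Set against the attraction between the bent partners, the 22.3 kcal/mol of electronic energy to distort partner A, the 7.8 kcal/mol of electronic energy to distort partner B and the electronic interaction energy of -21.7 kcal/mol between them add up to the barrier of 8.4 kcal/mol in electronic energy above the separated molecules at B3LYP-D3(BJ)/def2-SVP in the gas phase.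

Where, finally, does the step end? Its end point is given by a reaction energy of -60.1 kcal/mol in electronic energy between the separate, relaxed molecules of the two sides at B3LYP-D3(BJ)/def2-TZVP//B3LYP-D3(BJ)/def2-SVP in the gas phase.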